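Start with what sits on the reacting atoms. In `CC(C)=[C:7]=[O:1]` the central carbon C7 is double-bonded to O1 on one side and to a carbon with two methyl groups on the other. In `O=[C:8]=[CH:4]C(F)(F)F` the central carbon C8 carries an oxygen of its own, and its neighbour C4 bears a hydrogen and a trifluoromethyl group. Both partners are ketenes, each with two cumulated double bonds in a chain.

What do the partners become? The drawn product `CC(C)=[C:7]1[O:1][C:8](=O)[C@H:4]1C(F)(F)F` holds a four-membered ring. Its members are C7, O1, C8 and C4. The carbon with the two methyl groups stays outside that ring, double-bonded to C7, and the oxygen of C8 stays outside it as a carbonyl oxygen. C4 keeps its hydrogen and its trifluoromethyl group. Two new bonds form, C4-C7 and C8-O1. C4-C8 drops to a single bond, and C7-O1 drops to a single bond.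

The step drawn here, read from left to right, is a [2+2] cycloaddition of two ketenes to a 4-alkylidene beta-lactone (the diketene type).

What might one foresee from these structures alone? The forecaster reasoned that the trifluoromethyl group would drain electron density from its ketene and make C8 a strong electrophile. It reasoned that C4 would be a rather poor nucleophile at that stage. The two methyl groups should push electron density into the other ketene, and O1 should then be well suited to attack C8. The forecaster concluded that C8-O1 would form first. A polarized arrangement should come next, with negative charge on the fragment holding C4 and C8 and positive character on C7. C4 would then swing onto C7 and close C4-C7. The forecaster pictured two distinct stages over a single transition state: a polar association, then the ring closure. That transition state should sit near the middle of the path. The forecaster expected a moderate barrier from the complex because a good nucleophile would meet a very good electrophile and both partners would be reactive.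

What happens to the atoms along the path? The level is B3LYP-D3(BJ)/def2-SVP in the gas phase and the energies are given in electronic energy, unless something else is named; a barrier is counted from the complex of the two partners. By bond order is meant the Wiberg bond order in the IAO basis. The distances to watch are those between C4 and C7 and between C8 and O1, the two pairs that are bonded in the drawn ring. At 25% of the stretch of the path in which the bonds change the electronic energy at B3LYP-D3(BJ)/def2-SVP in the gas phase is 27.1 kcal/mol above the complex of the two partners, with C4-C7 at 1.87 Å (bond order 0.44), C8-O1 at 2.81 Å (0.09).

Where does the transition state lie? The transition state comes at 47% of the stretch of the path in which the bonds change. The blind forecast that the transition state would be central holds: judged by how far the bond changes have come, the transition state is central.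

How high does it stand? The calculation gives a barrier in electronic energy above the complex of the two partners at B3LYP-D3(BJ)/def2-SVP in the gas phase that comes to 29.2 kcal/mol. Beside it stands a barrier in electronic energy above the complex of the two partners at ωB97M-V/def2-TZVP//B3LYP-D3(BJ)/def2-SVP in the gas phase that comes to 33.0 kcal/mol. The blind forecast of 17.0 kcal/mol for the barrier in electronic energy above the complex of the two partners at B3LYP-D3(BJ)/def2-SVP in the gas phase came out 12.2 kcal/mol too low.

Do the two new bonds change together or one after the other? C4-C7 is half changed at 27% of the stretch of the path in which the bonds change, and C8-O1 is half changed at 72% of that stretch. On the sequence of the two bonds, the blind forecast that C8-O1 would change before C4-C7 along the path does not hold: along the path C8-O1 lags behind C4-C7. The forecast that the path would run in two stages does not hold: along the path the bonds change in one stage.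

What do the two pairs of atoms look like near the close of the stretch? At 98% of the stretch of the path in which the bonds change the electronic energy at B3LYP-D3(BJ)/def2-SVP in the gas phase is 2.6 kcal/mol below the complex of the two partners, with C4-C7 at 1.51 Å (bond order 0.96), C8-O1 at 1.42 Å (0.93).

At 98% of that stretch the path is not yet at its end: the energy there lies 25.1 kcal/mol above the minimum at the product end of the path. The step as a whole has a reaction energy in electronic energy between the minima at the two ends of the path at B3LYP-D3(BJ)/def2-SVP in the gas phase that comes to -27.7 kcal/mol.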